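I start with the reactant, `O=[C:1]1[C@H:9]2[C:11](c3ccccc3)=[CH:5][C@@H:8]([O:10]1)[C:6](Cl)=[CH:2]2`. C1 carries the carbonyl oxygen and is bonded to C9 and to O10. O10 links C1 to C8. C9 has C11 as a neighbour, and C11 carries the phenyl group. C8 has C6 as a neighbour, and C6 carries the chlorine. So the lactone bridge spans C9 and C8 of a six-membered carbon ring with two double bonds, C11=C5 and C6=C2.

The step as drawn is `O=[C:1]1[C@H:9]2[C:11](c3ccccc3)=[CH:5][C@@H:8]([O:10]1)[C:6](Cl)=[CH:2]2>>O=[C:1]=[O:10].Cl[c:6]1[cH:8][cH:5][c:11](-c2ccccc2)[cH:9][cH:2]1`.

The step drawn here, read from left to right, is a retro-Diels-Alder loss of carbon dioxide from the bicyclic adduct of a 2-pyrone and an alkyne.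

Two bonds must break: C9-C1 and C8-O10. C1 and O10 leave as carbon dioxide. The carbons C2, C5, C6, C8, C9 and C11 end up in a benzene ring that keeps the chlorine and the phenyl group.

What would one expect from these structures? The forecaster expected a strong driving force from the new aromatic ring, from carbon dioxide and from one molecule splitting into two. The forecaster reasoned that conjugation between the new ring and the phenyl group would add a little more. For the barrier, the forecaster thought that the forming ring would be felt early along the path and would ease the climb. It reasoned that the bicyclic skeleton would already weaken the two breaking bonds. The phenyl group on C11 should help a bit too.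

Now I need energies. Barriers are counted from the reactant at its lowest located minimum; unless something else is named they are given in electronic energy, in the gas phase, at ωB97M-V/def2-TZVP//B3LYP-D3(BJ)/def2-SVP.

I begin with the bare saddle point. The calculation finds a 19.1 kcal/mol barrier in electronic energy above the reactant at its lowest located minimum at ωB97M-V/def2-TZVP//B3LYP-D3(BJ)/def2-SVP in the gas phase. The blind forecast of 27.0 kcal/mol for the barrier in electronic energy above the reactant at its lowest located minimum at ωB97M-V/def2-TZVP//B3LYP-D3(BJ)/def2-SVP in the gas phase was 7.9 kcal/mol too high.

I move on to zero-point energy, which gives a 17.4 kcal/mol barrier in electronic energy with zero-point energy above the reactant at its lowest located minimum at ωB97M-V/def2-TZVP//B3LYP-D3(BJ)/def2-SVP in the gas phase.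

The enthalpy of activation is the heat content of the saddle point minus that of the reactant, with zero-point and thermal energy and the pressure-volume term included.

On that footing I write down a 17.5 kcal/mol barrier in enthalpy above the reactant at its lowest located minimum at ωB97M-V/def2-TZVP//B3LYP-D3(BJ)/def2-SVP in the gas phase.

Free energy is my next stop, with a 17.5 kcal/mol barrier in free energy (harmonic, 1 atm) above the reactant at its lowest located minimum at ωB97M-V/def2-TZVP//B3LYP-D3(BJ)/def2-SVP in the gas phase. I treat the low modes differently and get a 17.4 kcal/mol barrier in free energy (low modes after Grimme, 1 atm) above the reactant at its lowest located minimum at ωB97M-V/def2-TZVP//B3LYP-D3(BJ)/def2-SVP in the gas phase. I change the standard state of the harmonic figure and note a 17.5 kcal/mol barrier in free energy (harmonic, 1 M) above the reactant at its lowest located minimum at ωB97M-V/def2-TZVP//B3LYP-D3(BJ)/def2-SVP in the gas phase. The same change on the Grimme figure gives a 17.4 kcal/mol barrier in free energy (low modes after Grimme, 1 M) above the reactant at its lowest located minimum at ωB97M-V/def2-TZVP//B3LYP-D3(BJ)/def2-SVP in the gas phase.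

Now I go to where the step leads. The geometry level gives a reaction energy in electronic energy between the minima at the two ends of the path at B3LYP-D3(BJ)/def2-SVP in the gas phase that comes to -52.9 kcal/mol. The path also has a reaction energy in electronic energy between the minima at the two ends of the path at ωB97M-V/def2-TZVP//B3LYP-D3(BJ)/def2-SVP in the gas phase that comes to -47.8 kcal/mol. I finish with a reaction energy in electronic energy between the separate, relaxed molecules of the two sides at ωB97M-V/def2-TZVP//B3LYP-D3(BJ)/def2-SVP in the gas phase that comes to -44.3 kcal/mol. On the driving force, the blind forecast of -52.0 kcal/mol for the reaction energy in electronic energy between the separate, relaxed molecules of the two sides at ωB97M-V/def2-TZVP//B3LYP-D3(BJ)/def2-SVP in the gas phase was 7.7 kcal/mol too low.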